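The alkene `CC(=O)N[CH:1]=[CH2:3]` carries the nitrogen of an acetamide group and one hydrogen on C1, and C3 is its methylene end. In `[N-:8]=[N+:2]=[O:9]`, N8 is the end nitrogen with the formal negative charge, N2 is the central nitrogen with the formal positive charge, and O9 is the other end of the chain. The product side is `CC(=O)N[C@H:1]1[O:9][N:2]=[N:8][CH2:3]1`.

As drawn, from left to right, this step is a 1,3-dipolar cycloaddition of nitrous oxide to an alkene.

On the product side, two new bonds stand, O9-C1 and N8-C3, and they close a five-membered ring of C1, O9, N2, N8 and C3. C1-C3 drops to a single bond, and O9-N2 drops to a single bond. The formal charges on N8 and N2 are gone. C1 now bears O9, C3, one hydrogen and the acetamide nitrogen, and it is drawn as a stereocentre. C3 is a ring methylene bonded to N8.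

Electronic energies in the gas phase are used throughout; by reaction energy is meant the difference between the separate, relaxed molecules of the two sides; both levels are run on one set of geometries, from B3LYP-D3(BJ)/def2-SVP. This step's reaction energy is -2.2 kcal/mol at B3LYP/def2-SVP and -5.9 kcal/mol at B3LYP-D3(BJ)/def2-SVP; that is a shift of -3.7 kcal/mol. Over 284 counted steps of this class, the shift has its median at -5.0 kcal/mol; -6.1 kcal/mol to -4.0 kcal/mol holds eight of ten; this step, one of those counted, lies over that span. As to a further step of the class, its reaction energy at B3LYP/def2-SVP less 5.0 kcal/mol stands for the one at B3LYP-D3(BJ)/def2-SVP, with a margin of 1.1 kcal/mol (how far that span reaches from its median); what the margin covers is the shift's spread among the counted steps, not the error of either level. On this step: -2.2 kcal/mol less 5.0 kcal/mol gives -7.2 kcal/mol; the calculation at B3LYP-D3(BJ)/def2-SVP has -5.9 kcal/mol; the difference, 1.3 kcal/mol, is outside the margin; if the 5.0 kcal/mol is left out, the gap comes to 3.7 kcal/mol.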